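We start with the two bonds in play in `CCCC[N:9](C)C.C[CH2:5][F:2]>>CCCC[N+:9](C)(C)[CH2:5]C.[F-:2]`: N9-C5 forms and C5-F2 breaks. As drawn, from left to right, this step is a Menshutkin reaction (an amine with an alkyl halide). Let us read the board. N9 carries a butyl chain and two methyl groups, and C5 carries F2 and a methyl group. On the right, N9 bears a formal positive charge and four carbon substituents, and beside it stands F2 as a fluoride anion. Two neutral molecules go in; a cation and an anion come out.

So what do we mean when we say the barrier of this step? One saddle point sits between these two sides, but how high is it, and does the answer stay put when we change the kind of energy, the level of theory or the medium?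

We need a convention on the board: barriers are counted from the separated molecules; the geometries were optimised in that medium too; unless something else is named they are given in electronic energy, in a conductor-like polarizable continuum model of acetonitrile, at ωB97M-V/def2-TZVP//B3LYP-D3(BJ)/ma-def2-SVP (with p functions on hydrogen). On that footing, the calculation finds a barrier of 25.4 kcal/mol in electronic energy above the separated molecules at ωB97M-V/def2-TZVP//B3LYP-D3(BJ)/ma-def2-SVP (with p functions on hydrogen) in a conductor-like polarizable continuum model of acetonitrile.

Now we walk from the bare electronic energy through the other kinds, one at a time, keeping the same saddle point and the same separated molecules. With zero-point energy included, we read a barrier of 26.3 kcal/mol in electronic energy with zero-point energy above the separated molecules at ωB97M-V/def2-TZVP//B3LYP-D3(BJ)/ma-def2-SVP (with p functions on hydrogen) in a conductor-like polarizable continuum model of acetonitrile. Enthalpy brings us to a barrier of 26.3 kcal/mol in enthalpy above the separated molecules at ωB97M-V/def2-TZVP//B3LYP-D3(BJ)/ma-def2-SVP (with p functions on hydrogen) in a conductor-like polarizable continuum model of acetonitrile. Free energy is the next line we write down, and there the saddle point stands with a barrier of 37.6 kcal/mol in free energy (harmonic, 1 atm) above the separated molecules at ωB97M-V/def2-TZVP//B3LYP-D3(BJ)/ma-def2-SVP (with p functions on hydrogen) in a conductor-like polarizable continuum model of acetonitrile.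

There is one more choice inside free energy, the treatment of the low modes. The treatment after Grimme gives each vibration an entropy between that of a harmonic oscillator and that of a free rotor, closer to the rotor the softer the vibration, while zero-point energy and enthalpy stay harmonic. Written that way, the free energy gives a barrier of 38.4 kcal/mol in free energy (low modes after Grimme, 1 atm) above the separated molecules at ωB97M-V/def2-TZVP//B3LYP-D3(BJ)/ma-def2-SVP (with p functions on hydrogen) in a conductor-like polarizable continuum model of acetonitrile.

Then the standard state. We change it in both treatments and keep everything else as it was. The harmonic treatment now has a barrier of 35.7 kcal/mol in free energy (harmonic, 1 M) above the separated molecules at ωB97M-V/def2-TZVP//B3LYP-D3(BJ)/ma-def2-SVP (with p functions on hydrogen) in a conductor-like polarizable continuum model of acetonitrile. The treatment after Grimme has a barrier of 36.5 kcal/mol in free energy (low modes after Grimme, 1 M) above the separated molecules at ωB97M-V/def2-TZVP//B3LYP-D3(BJ)/ma-def2-SVP (with p functions on hydrogen) in a conductor-like polarizable continuum model of acetonitrile.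

Next we leave the structures alone and change the level of theory. With the saddle point and the minima on both sides kept as optimised at B3LYP-D3(BJ)/ma-def2-SVP (with p functions on hydrogen), the barrier in electronic energy above the separated molecules in a conductor-like polarizable continuum model of acetonitrile comes to 18.5 kcal/mol at B3LYP-D3(BJ)/ma-def2-SVP (with p functions on hydrogen), 27.4 kcal/mol at M06-2X/def2-TZVP, 25.5 kcal/mol at ωB97X-D/def2-TZVP and 25.4 kcal/mol at ωB97M-V/def2-TZVP.

Last we turn to the medium, with three of them to write up. Going from the gas phase to a conductor-like polarizable continuum model of dichloromethane at B3LYP-D3(BJ)/ma-def2-SVP (with p functions on hydrogen), both on the geometries optimised in a conductor-like polarizable continuum model of acetonitrile, in electronic energy, lowers the barrier, counted from the separated molecules, by 12.1 kcal/mol. Next to that line goes the second: going from the gas phase to a conductor-like polarizable continuum model of acetonitrile at B3LYP-D3(BJ)/ma-def2-SVP (with p functions on hydrogen), both on the geometries optimised in a conductor-like polarizable continuum model of acetonitrile, in electronic energy, lowers the barrier, counted from the separated molecules, by 13.5 kcal/mol. The third line completes the set: going from the gas phase to a conductor-like polarizable continuum model of water at B3LYP-D3(BJ)/ma-def2-SVP (with p functions on hydrogen), both on the geometries optimised in a conductor-like polarizable continuum model of acetonitrile, in electronic energy, lowers the barrier, counted from the separated molecules, by 13.8 kcal/mol.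

Where does the step lead? The step shows a reaction energy of -4.7 kcal/mol in electronic energy between the minima at the two ends of the path at ωB97M-V/def2-TZVP//B3LYP-D3(BJ)/ma-def2-SVP (with p functions on hydrogen) in a conductor-like polarizable continuum model of acetonitrile. It also shows a reaction energy of -10.2 kcal/mol in electronic energy between the minima at the two ends of the path at B3LYP-D3(BJ)/ma-def2-SVP (with p functions on hydrogen) in a conductor-like polarizable continuum model of acetonitrile.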